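The bonds that have to be made in `CC(=O)[N-:6]/[N+:1](C)=[N:2]/C(F)F.C[CH:9]=[CH2:5]>>CC(=O)[N:6]1[N:1](C)[N:2](C(F)F)[C@H:9](C)[CH2:5]1` are N2-C9 and N6-C5. No bond is drawn as breaking, while C9-C5 drops to a single bond and N2-N1 drops to a single bond. As drawn, from left to right, this step is a 1,3-dipolar cycloaddition of an azimine to an alkene. In `CC(=O)[N-:6]/[N+:1](C)=[N:2]/C(F)F`, N1 bears the methyl group and the formal positive charge, N6 bears the acetyl group and the formal negative charge, and N2 bears the difluoromethyl group. In `[CH2:5]=[CH:9]C`, C9 bears a methyl group and C5 is the methylene end. C9 ends up joined to N2 and C5 to N6, so a ring of five atoms closes in `CC(=O)[N:6]1[CH2:5][C@@H:9](C)[N:2](C(F)F)[N:1]1C`: N6, N1, N2, C9 and C5. The formal charges are gone from that drawing.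

The saddle point and the minima on both sides were optimised at B3LYP-D3(BJ)/def2-SVP. At the saddle point the reacting atoms form a ring of five atoms, and the arrangement is exo. Every other level here is a single point on those structures. How high does the saddle point lie above the separated molecules? What energy separates the two sides of the step? How far does each number differ from level to level?

What follows is electronic energy at B3LYP-D3(BJ)/def2-SVP in the gas phase, with each barrier counted from the separated molecules, wherever nothing else is named. The calculation places the saddle point at a 4.0 kcal/mol barrier in electronic energy above the separated molecules at B3LYP-D3(BJ)/def2-SVP in the gas phase. For the step as a whole it finds a reaction energy of -55.7 kcal/mol in electronic energy between the separate, relaxed molecules of the two sides at B3LYP-D3(BJ)/def2-SVP in the gas phase.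

The single points come next, one functional after another, and B3LYP/def2-SVP stands first among them. It yields a 12.7 kcal/mol barrier in electronic energy above the separated molecules at B3LYP/def2-SVP//B3LYP-D3(BJ)/def2-SVP in the gas phase. The two sides of the step are separated by a reaction energy of -47.2 kcal/mol in electronic energy between the separate, relaxed molecules of the two sides at B3LYP/def2-SVP//B3LYP-D3(BJ)/def2-SVP in the gas phase. Set against B3LYP-D3(BJ)/def2-SVP, B3LYP/def2-SVP//B3LYP-D3(BJ)/def2-SVP raises the barrier, counted from the separated molecules, by 8.7 kcal/mol; both barriers are in electronic energy in the gas phase.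

The second single point is PBE0-D3(BJ)/def2-SVP. Its result for the saddle point is a 3.1 kcal/mol barrier in electronic energy above the separated molecules at PBE0-D3(BJ)/def2-SVP//B3LYP-D3(BJ)/def2-SVP in the gas phase. For the two sides it yields a reaction energy of -64.5 kcal/mol in electronic energy between the separate, relaxed molecules of the two sides at PBE0-D3(BJ)/def2-SVP//B3LYP-D3(BJ)/def2-SVP in the gas phase. Set against B3LYP-D3(BJ)/def2-SVP, PBE0-D3(BJ)/def2-SVP//B3LYP-D3(BJ)/def2-SVP moves the barrier, counted from the separated molecules, by 0.9 kcal/mol: the two values count as about the same; both barriers are in electronic energy in the gas phase. Outside that comparison, ωB97M-V/def2-TZVP, which benchmarks usually find more accurate, gives this step a barrier of 11.1 kcal/mol on the same geometries. ωB97M-V/def2-TZVP also gives this step a reaction energy of -57.6 kcal/mol, though it may overshoot there.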